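`[BH3-:7][NH3+:1].CC(C)(c1ccco1)[CH:5]=[O:6]>>[BH2:7][NH2:1].CC(C)(c1ccco1)[CH2:5][OH:6]`

`[BH3-:7][NH3+:1].CC(C)(OC(F)(F)F)[CH:5]=[O:6]>>[BH2:7][NH2:1].CC(C)(OC(F)(F)F)[CH2:5][OH:6]`

The pair shown is made of two reactions of a single class: from left to right as drawn, a transfer of two hydrogens from an amine borane to a carbonyl group each time.

Both reactions have the same amine borane on the left-hand side and the same boron-nitrogen compound on the right-hand side, and the carbonyl partner is an aldehyde each time. In the 2-furyl member, the aldehyde carbon C5 is bonded to a carbon carrying two methyl groups and a furan ring, and the right-hand side holds the primary alcohol with that skeleton. In the trifluoromethoxy member, that carbon carries two methyl groups and a trifluoromethoxy group, and the right-hand side again holds the primary alcohol. For both members, the right-hand side has two bonds that the left-hand side lacks: H1-O6 and H7-C5. Two bonds of the left-hand side are gone: H1-N1 and B7-H7. C5-O6 drops to a single bond. The one group that is changed is the furan ring, which is a trifluoromethoxy group in the other member. It stands on none of the atoms whose bonds change: on both sides of each reaction it sits on the carbon bonded to C5. The furan ring is joined to that carbon through a ring carbon, the trifluoromethoxy group through its oxygen.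

A reaction energy is, for both members, the difference between the separate, relaxed molecules of the two sides, left-hand side subtracted from right-hand side; lower means more negative or less positive, and a lower member is named only where the two differ by more than 1.0 kcal/mol; the same structures, optimised at B3LYP-D3(BJ)/def2-SVP, are used for both kinds of energy, and the harmonic frequencies come from that level; the reaction energies compared come from the single level B3LYP-D3(BJ)/def2-SVP, for the gas phase; each free energy is that of ideal gases at 1 atm and 298.15 K.

The 2-furyl member's reaction energy in electronic energy amounts to -23.9 kcal/mol, the trifluoromethoxy member's to -25.6 kcal/mol, so that the trifluoromethoxy member lies 1.7 kcal/mol lower.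

In free energy the 2-furyl member shows a reaction energy of -21.2 kcal/mol, the trifluoromethoxy member one of -23.4 kcal/mol: a difference of 2.2 kcal/mol, and the trifluoromethoxy member lies lower.

The trifluoromethoxy member's reaction energy less the 2-furyl member's equals the energy of an exchange on paper, in which the trifluoromethoxy member's reaction runs forwards and the 2-furyl member's backwards.

The shifts from electronic energy to free energy are +2.7 kcal/mol (the 2-furyl member) and +2.2 kcal/mol (the trifluoromethoxy member); that takes the difference from -1.7 kcal/mol to -2.2 kcal/mol: a change of 0.5 kcal/mol.

For this class the count runs over 271 pairs, which draw on 249 reactions: 0.4 kcal/mol is the median size of a difference's change, 2.0 kcal/mol that of a reaction energy's shift; in eight pairs out of ten the change is 0.8 kcal/mol or less; 198 pairs can be ranked in electronic energy, and in free energy the ranking is unchanged in 184, reversed in none and lost, as too close, in 14; that count includes this pair.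

If a further pair from the class is to be judged, estimate the difference in free energy by the one in electronic energy; eight times out of ten the two lie within 0.8 kcal/mol; in 184 of the 198 ranked pairs the lower member stays the same; one reaction energy alone shifts by 2.0 kcal/mol in the median, at least double the 0.4 kcal/mol of a difference; whether the harmonic treatment is right in itself, these counts do not say.

This pair: a change of 0.5 kcal/mol in the difference, within the 0.8 kcal/mol that covers eight pairs in ten; and the trifluoromethoxy member keeps the lower reaction energy from electronic energy to free energy.

How often such an estimate holds was counted on some computed cases of the class; for further cases it may hold less often.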